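`F[C:5]([CH:7]=[CH2:3])=[CH2:2].CO/[CH:1]=[CH:8]/C=O`

The bonds to be made are C3-C1 and C2-C8, and the drawn reaction carries both labels: `F[C:5]([CH:7]=[CH2:3])=[CH2:2].CO/[CH:1]=[CH:8]/C=O>>CO[C@@H:1]1[CH2:3][CH:7]=[C:5](F)[CH2:2][C@H:8]1C=O`. As drawn, from left to right, this step is a Diels-Alder reaction.

On the left stands a fluorinated butadiene, a chain of four carbons running C2, C5, C7, C3. Its double bonds are C5-C2 and C3-C7, with C2 and C3 as its two methylene ends. Fluorine sits on C5, and C7 carries one hydrogen. Its partner is a three-carbon aldehyde with one carbon-carbon double bond, C1-C8. C1 carries a methoxy group and one hydrogen, C8 carries a formyl group and one hydrogen, and the drawing puts these two groups trans across C1-C8. On the right stands one molecule, a cyclohexene with a ring of six carbons. C3-C7 drops to a single bond. C5-C2 drops to a single bond. C1-C8 drops to a single bond. C7-C5 rises to a double bond, the one double bond of the ring. In the product, C1 and C8 are neighbouring ring carbons, and each is drawn as a stereocentre with its configuration given.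

Only the level of the energy changes: the geometries are those of B3LYP-D3(BJ)/def2-SVP; reaction energies are differences between the separate, relaxed molecules of the two sides; all energies are electronic energies in the gas phase. This step's reaction energy is -28.3 kcal/mol at B3LYP/def2-SVP and -35.8 kcal/mol at B3LYP-D3(BJ)/def2-SVP: a shift of -7.5 kcal/mol. Among the 4,069 steps counted for this class, the median shift is -9.3 kcal/mol and eight of ten fall between -11.3 kcal/mol and -7.7 kcal/mol; this step is among those counted and lies over that span. As to a further step of the class, take 9.3 kcal/mol off its reaction energy at B3LYP/def2-SVP to estimate the one at B3LYP-D3(BJ)/def2-SVP, give or take 2.0 kcal/mol, that span's farthest reach from its median; the margin is on the shift between the two levels alone, not on how accurate either level is. On this step: -28.3 kcal/mol less 9.3 kcal/mol gives -37.6 kcal/mol; the value computed at B3LYP-D3(BJ)/def2-SVP is -35.8 kcal/mol; 1.8 kcal/mol apart, inside the margin; since the margin is the span's longer side, a step beyond the end nearer the median can still lie inside it.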